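Here are the bonds to watch in `C[C:8](=[S:3])[O:6][c:9]1ccccc1-c1ccccc1>>C[C:8]([S:3][c:9]1ccccc1-c1ccccc1)=[O:6]`: C9-S3 has to form and C9-O6 has to break. Read the two sides and you see the ring carbon C9 leave O6 and end up on S3. O6-C8 rises to a double bond. C8-S3 drops to a single bond. As drawn, from left to right, this step is a 1,3 shift of an aryl group from oxygen to sulfur in O-aryl thiono compounds.

Now, what do you want to know about this step? How high is its barrier? From which starting point do you count it? Does the number move when you change the level of theory, and does it move when you change the medium? Keep one convention in mind for what comes next: what follows is electronic energy at ωB97M-V/def2-TZVP on geometries from B3LYP-D3(BJ)/def2-SVP in the gas phase, with each barrier counted from the reactant at its lowest located minimum, wherever nothing else is named.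

So how high is it? The calculation finds a barrier of 44.5 kcal/mol at ωB97M-V/def2-TZVP//B3LYP-D3(BJ)/def2-SVP in the gas phase, in electronic energy, above the reactant at its lowest located minimum.

Where does the count begin? One molecule enters this step. Its path has a minimum at the reactant end, and that minimum is a starting point of its own. Counted from there, the step has a barrier of 44.5 kcal/mol at ωB97M-V/def2-TZVP//B3LYP-D3(BJ)/def2-SVP in the gas phase, in electronic energy, above the minimum at the reactant end of the path.

What happens when you keep the structures and change the method? Here is the whole row: on the geometries optimised at B3LYP-D3(BJ)/def2-SVP, the saddle point's and those of the minima on both sides, the barrier in electronic energy above the reactant at its lowest located minimum in the gas phase comes to 42.2 kcal/mol at B3LYP-D3(BJ)/def2-SVP, 40.3 kcal/mol at B3LYP-D3(BJ)/def2-TZVP, 48.4 kcal/mol at M06-2X/6-31G(d), 47.3 kcal/mol at M06-2X/def2-TZVP and 44.5 kcal/mol at ωB97M-V/def2-TZVP. Now compare each entry with the method that produced the geometries. Take the first comparison: set against B3LYP-D3(BJ)/def2-SVP, B3LYP-D3(BJ)/def2-TZVP//B3LYP-D3(BJ)/def2-SVP lowers the barrier, counted from the reactant at its lowest located minimum, by 1.9 kcal/mol; both barriers are in electronic energy in the gas phase. What about the next one? Set against B3LYP-D3(BJ)/def2-SVP, M06-2X/6-31G(d)//B3LYP-D3(BJ)/def2-SVP raises the barrier, counted from the reactant at its lowest located minimum, by 6.2 kcal/mol; both barriers are in electronic energy in the gas phase. And the third? Set against B3LYP-D3(BJ)/def2-SVP, M06-2X/def2-TZVP//B3LYP-D3(BJ)/def2-SVP raises the barrier, counted from the reactant at its lowest located minimum, by 5.1 kcal/mol; both barriers are in electronic energy in the gas phase.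

Last comes the medium. What does a continuum around the molecule do to the barrier? Take the polar solvent first, with one model: going from the gas phase to a conductor-like polarizable continuum model of acetonitrile at B3LYP-D3(BJ)/def2-SVP, in electronic energy, moves the barrier, counted from the reactant at its lowest located minimum, by 0.2 kcal/mol: the two values count as about the same. With the second model, going from the gas phase to the SMD (solvation model based on density) continuum model of acetonitrile at B3LYP-D3(BJ)/def2-SVP, in electronic energy, moves the barrier, counted from the reactant at its lowest located minimum, by 0.0 kcal/mol: the two values count as about the same. Then turn to the other solvent: going from the gas phase to a conductor-like polarizable continuum model of toluene at B3LYP-D3(BJ)/def2-SVP, in electronic energy, moves the barrier, counted from the reactant at its lowest located minimum, by 0.0 kcal/mol: the two values count as about the same. Its second model completes the set: going from the gas phase to the SMD (solvation model based on density) continuum model of toluene at B3LYP-D3(BJ)/def2-SVP, in electronic energy, moves the barrier, counted from the reactant at its lowest located minimum, by 0.0 kcal/mol: the two values count as about the same.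

Where does the step lead? The step shows a reaction energy of -10.6 kcal/mol at ωB97M-V/def2-TZVP//B3LYP-D3(BJ)/def2-SVP in the gas phase, in electronic energy, between the minima at the two ends of the path. The calculation also has a reaction energy of -9.2 kcal/mol at B3LYP-D3(BJ)/def2-SVP in the gas phase, in electronic energy, between the minima at the two ends of the path.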